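At the reactant end of the path, with every bond still as drawn, there are two separate molecules: `C[c:11]1[n:10][cH:5][cH:3][n:6][n:2]1` and `O=[N+]([O-])[CH:7]=[CH2:1]`. The whole change as drawn is `C[c:11]1[n:10][cH:5][cH:3][n:6][n:2]1.O=[N+]([O-])[CH:7]=[CH2:1]>>C[C@:11]12[N:10]=[CH:5][C@H:3]([N:6]=[N:2]1)[CH2:1][C@H:7]2[N+](=O)[O-]`. The step drawn here, read from left to right, is a Diels-Alder reaction of an azine with an alkene.

What is the ring? It has six members, three nitrogen atoms and three carbon atoms. Starting from the carbon that bears the methyl group, the ring runs C11, N10, C5, C3, N6, N2, and N2 is bonded back to C11. C5 and C3 each carry one hydrogen. N2 and N6 are bonded to each other, whereas N10 is separated from N2 by C11.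

What is the alkene? It has two carbon atoms, C7 and C1. C7 carries the nitro group and one hydrogen. C1 is a methylene end and carries two hydrogens.

Which bonds form? There are two new bonds, both between the two molecules: C11-C7 forms and C3-C1 forms. C11 and C3 are ring atoms with two other ring atoms between them on either way round. C7 and C1 are bonded to each other, so the alkene carbons span the ring.

What becomes of the bonds already there? No bond is lost outright in this step. N2-N6 rises to a double bond, and N10-C5 rises to a double bond. C11-N2, C11-N10, N6-C3 and C5-C3 drop to single bonds, and C7-C1 drops to a single bond.

What stands at the four reacting atoms? C11 bears the methyl group and has N2 and N10 as ring neighbours. C3 bears a hydrogen and has N6 and C5 as ring neighbours. C7 bears the nitro group, and C1 bears hydrogens alone. C11-C7 therefore joins the carbon with the methyl group to the carbon with the nitro group, while C3-C1 joins a ring carbon with its hydrogen to the methylene end.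

What is the product? It is `C[C@@:11]12[N:10]=[CH:5][C@@H:3]([CH2:1][C@H:7]1[N+](=O)[O-])[N:6]=[N:2]2`, a bicyclic molecule. C11 and C3 are its bridgeheads, and three bridges of two atoms each link them: N10 and C5, N2 and N6, C7 and C1.

A bond's progress is the share made of its change in Wiberg bond order from end to end of the path; the energies, electronic, in the gas phase, at B3LYP-D3(BJ)/def2-SVP, count from the complex of the two partners. 21.0 kcal/mol up to the saddle point, -7.4 kcal/mol from end to end of the path. The saddle point has C11-C7 at 2.29 Å (bond order 0.31) and C3-C1 at 1.98 Å (bond order 0.48).

The 210 steps of its class, computed alike, have a median of 42% for how far the two forming bonds have come at the saddle point, and eight of ten lie between 39% and 44%; here it is 42% on the mean: this step lies inside that span. Up to a reaction energy of -7.0 kcal/mol, their median, these steps make up the more downhill half, with saddle points at a median of 41%; the other half at 43%: in this class the bonds have come less far at the saddle points of the more downhill steps; this step is of the more downhill half. Three classes, computed alike and ordered by their median reaction energies, each with that median and, behind it, the median of how far the bonds have come at its saddle points: a Curtius rearrangement, 165 steps: -47.7 kcal/mol, 35%; a retro-Diels-Alder loss of an alkene from a bicyclooctadiene to an arene, 43 steps: -10.3 kcal/mol, 50%; this step's class, 210 steps: -7.0 kcal/mol, 42%. Eight of ten or more of the steps of this step's class keep within 3 points of its median; allow for as much on a next step of the class; less far the more downhill that next step is. For steps of this kind the more reliable ωB97M-V/def2-TZVP puts the reaction energy about 6 kcal/mol lower than B3LYP-D3(BJ)/def2-SVP does, which would make it about -13 kcal/mol for this step. At ωB97M-V/def2-TZVP the median reaction energy for this step's class would be about -13 kcal/mol in place of -7.0 kcal/mol. At ωB97M-V/def2-TZVP the median reaction energy for the Curtius rearrangement would be about -56 kcal/mol in place of -47.7 kcal/mol. At ωB97M-V/def2-TZVP the median reaction energy for the retro-Diels-Alder loss of an alkene from a bicyclooctadiene to an arene would be about -5 kcal/mol in place of -10.3 kcal/mol.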